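What sits on the reacting atoms, and what can be said before any calculation? The reaction as drawn is `c1c(ccc(c1)C(Nc1nc2c(c(n1)N)c(=O)[nH]c(C)c2)=O)-[c:7]1[n:6][n:11][c:5]([n:3][n:8]1)C.[CH:9](=[CH2:10])OC>>c1(nc2cc(C)[nH]c(c2c(n1)N)=O)NC(=O)c1ccc(cc1)[C@:7]12[CH2:10][C@@H:9]([C@@:5]([N:11]=[N:6]2)([N:3]=[N:8]1)C)OC`. In the substrate, a six-membered ring holds four nitrogens. C5 carries a methyl group. C7 carries an aryl ring with an amide group in its para position. In the methyl vinyl ether, C9 bears the methoxy group and C10 is the unsubstituted methylene carbon. Read left to right, the step is a cycloaddition of an alkene to a tetrazine, as far as the bicycle that still holds nitrogen.

What has to change? C7-C10 and C5-C9 are new bonds in the product, where C10-C9 is drawn as a single bond. N11-N6 and N8-N3 are drawn there as double bonds. N6-C7, C7-N8, C5-N11 and C5-N3 are drawn there as single bonds.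

What would one expect from these groups alone? The forecaster had the structures, the changing bonds, the method and the questions, and no number. The forecaster reasoned that the methoxy group would push electron density onto C10. It thought the aryl group on C7 would stabilise developing charge in the ring through its amide carbonyl. The forecaster argued that the methyl group on C5 would donate electrons. C9 was thought to develop some cationic character. The forecaster expected C7-C10 to be the shorter distance at the saddle point, with C5-C9 the longer. On the barrier, the forecaster thought the methyl group would partly offset the aryl group. The forecaster judged that the methyl vinyl ether would be a good partner. The source of both energies and geometries is OrbMol v2 (a neural network potential). The potential was fitted to ωB97M-V with def2-TZVPD. A small network trained on like steps at the potential's target DFT level corrected geometries and energies alike.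

What does the saddle point say? The computed structure has C7-C10 at 2.00 Å and C5-C9 at 2.20 Å in the transition structure. On C7-C10, the guess of 2.07 Å for C7-C10 turned out 0.07 Å too long. The forecast of 2.37 Å for C5-C9 turned out 0.17 Å too long.

How much bonding do these distances stand for? GFN2-xTB gave the Wiberg bond orders and the charges. The new bonds stand at a bond order of 0.40 for C7-C10 in the transition structure and a bond order of 0.26 for C5-C9. The alkene carbons show a bond order of 1.43 for C10-C9. Around C7 sit a bond order of 1.17 for N6-C7 and a bond order of 1.19 for C7-N8. Around C5 sit a bond order of 1.24 for C5-N11 and a bond order of 1.24 for C5-N3. The nitrogen pairs carry a bond order of 1.56 for N11-N6 and a bond order of 1.54 for N8-N3.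

What is the barrier? Gas-phase electronic energy is meant, measured from the partners' complex. The computation returns a 22.2 kcal/mol barrier. The blind guess of 16.0 kcal/mol for the barrier ended up 6.2 kcal/mol too low. A single conformer and arrangement of the partners was followed, and a lower one is not ruled out.

Where does the step finish? The new bonds come to a C7-C10 distance of 1.55 Å in the path's last minimum and a C5-C9 distance of 1.56 Å at the path's product end. The balance of the step is a reaction energy of -10.2 kcal/mol from one end of the path to the other.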